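The forecaster could see the two drawn structures, the list of bonds that change, and the method that had been asked for. It could see no number from the calculation. The reactant is `C[CH:9](O)[C:8](N)=[C:3]=O` and the product is `C/[C:9](O)=[C:8](/N)[CH:3]=O`. Read side by side, the two drawings show one hydrogen in a different place. In the reactant H9 sits on C9, the carbon that also bears a methyl group and a hydroxyl group. In the product the former H9 sits on C3, the carbon that carries the double-bonded oxygen. Between the two drawings C9-H9 breaks and C3-H9 forms. C8-C3 drops to a single bond, and C9-C8 rises to a double bond. C8 bears the amino group in both drawings. The four reacting atoms, C9, C8, C3 and H9, make a ring of four atoms at the saddle point.

The forecaster reasoned that a ring this tight should be costly. It thought that the hydrogen could not bond well to both carbons at once, and that the angles at C8 would be compressed. The forecaster argued that the polarity of the partners should soften this cost. To the forecaster C3 was an electrophilic carbon, and it pictured H9 as a hydride-like hydrogen pushed off by the hydroxyl and methyl groups on C9. The amino group was expected to help by stabilising positive character on the C9 and C8 fragment. The forecaster concluded that the barrier should come in below that of an unactivated shift of the same kind. On the geometry, the forecaster reasoned that the four-membered ring would force the hydrogen to be roughly shared between C9 and C3. It expected C9-H9 to be the shorter of the two contacts, and it judged that the transition state would be central.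

Now to the picture at the saddle point itself. The calculation gives lengths of 1.53 Å for C9-H9 and 1.39 Å for C3-H9 at the transition state. The forecaster's guess that C9-H9 would be the shorter of the two contacts does not hold. For what comes next, the charges are IAO charges and the bond orders are of Wiberg's kind, in the IAO basis, at B3LYP-D3(BJ)/def2-SVP on the data set's geometries. The calculation gives a bond order of 0.37 for C9-H9 at the transition state and a bond order of 0.46 for C3-H9. On how much of its change each has made: C9-H9 stands at 60% of its change in bond order, and C3-H9 stands at 49% of its change in bond order. For the pair, on average the two forming and breaking bonds stand at 55% of their change in bond order. The carbon skeleton of the ring shows a bond order of 1.43 for C8-C3 and a bond order of 1.09 for C9-C8. For the charges on three of the ring atoms the calculation gives H9 with a charge of 0.03 e, beside C3 with a charge of 0.25 e and C9 with a charge of 0.26 e.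

The next question is what the four-membered ring costs in energy. A word on conventions: what follows is electronic energy at B3LYP-D3/TZVP in the gas phase wherever nothing else is named, with each barrier counted from the reactant as the data set optimised it on its own. The RGD1 data set reports no path followed from this saddle point at a DFT level; it assigned the saddle point to this reaction with a trained classifier; the energies, at B3LYP-D3/TZVP, are the set's own, and the bond orders and charges are ours, at B3LYP-D3(BJ)/def2-SVP on the set's geometries. The data set lists this step in the opposite direction: the side told here as the reactant is the one that it lists as the product, and the barrier told here is counted from the data set's own energies of the saddle point and of that side. The calculation gives a 40.9 kcal/mol barrier in electronic energy at B3LYP-D3/TZVP in the gas phase (above the reactant as the data set optimised it on its own). Between the two sides it gives a reaction energy in electronic energy at B3LYP-D3/TZVP in the gas phase (between the molecules of the two sides, each as the data set optimised it on its own) that comes to -18.6 kcal/mol. For the back reaction the calculation gives a 59.5 kcal/mol reverse barrier in electronic energy at B3LYP-D3/TZVP in the gas phase (above the product as the data set optimised it on its own).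

That leaves the verdicts, item by item. On the height of the barrier: the blind forecast of 50.0 kcal/mol for the barrier in electronic energy at B3LYP-D3/TZVP in the gas phase (above the reactant as the data set optimised it on its own) lies 9.1 kcal/mol over the calculated value. On the breaking bond: the blind forecast of 1.40 Å for C9-H9 at the transition state is 0.13 Å shorter than the calculated value and counts as a hit. On the forming bond: the forecast of 1.45 Å for C3-H9 is 0.06 Å longer than the calculated value and counts as a hit. On the look of the saddle point: the blind forecast that the transition state would be central holds: the transition state is central.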